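`COC(=O)[C:8]1=[C:5](C2CC2)[CH2:4][N:1]=[N:9][CH2:6]1`

C4-N1 and C6-N9 are the two bonds that have to break in `COC(=O)[C:8]1=[C:5](C2CC2)[CH2:4][N:1]=[N:9][CH2:6]1>>COC(=O)[C:8]([C:5](C1CC1)=[CH2:4])=[CH2:6].[N:1]#[N:9]`. As drawn, from left to right, this step is a retro-Diels-Alder loss of dinitrogen from a 3,6-dihydropyridazine to a diene. The reactant is one six-membered ring of four carbons and two nitrogens. N1 and N9 are the two nitrogens, joined to each other by a double bond, and each is tied to the carbon part of the ring by one of the bonds that break: N1 to C4, N9 to C6. C4 and C6 are methylene carbons, each with two hydrogens. Between them lie C5 and C8, joined by a carbon-carbon double bond. C5 carries a cyclopropyl group and C8 carries a methyl ester. The product side has two separate molecules. One is dinitrogen, `[N:1]#[N:9]`, in which N9-N1 rises to a triple bond. The other is the open-chain diene `[CH2:6]=[C:8]([C:5](=[CH2:4])C1CC1)C(=O)OC`, whose four-carbon backbone runs C4, C5, C8, C6. In it C4-C5 rises to a double bond, C8-C6 rises to a double bond, and C5-C8 drops to a single bond. C5 and C8 are the inner carbons of the diene, and C4 and C6 are its methylene ends. No pair of atoms unbonded in the reactant ends up bonded in the products. Everything here is at B3LYP-D3(BJ)/def2-SVP in the gas phase, the geometries and harmonic frequencies too; a reaction energy here is the product side's energy less the reactant side's, taken between the separate, relaxed molecules of the two sides; in this class one molecule becomes two. This step's reaction energy is -24.1 kcal/mol in electronic energy and -28.8 kcal/mol with zero-point energy: a correction of -4.7 kcal/mol. The correction is a change in zero-point energy, the energy that every vibration keeps even at absolute zero: where one molecule splits, some of its vibrations turn into translation and rotation of the two parts, which takes from the product side's zero-point energy. Class aside, over 8,144 computed steps in which one molecule becomes two, none larger than 24 non-hydrogen atoms, the correction has a median of -3.8 kcal/mol, and four in five lie between -5.0 kcal/mol and -2.4 kcal/mol; a step of an unknown class can go by this: take 3.8 kcal/mol off its electronic reaction energy, give or take 1.4 kcal/mol. The 345 steps counted for this class have their median correction at -4.0 kcal/mol, and four in five of the corrections lie between -4.3 kcal/mol and -3.7 kcal/mol; this step's own correction lies under that range. The class's rule gives a further step's reaction energy with zero-point energy as its electronic reaction energy less 4.0 kcal/mol, give or take 0.3 kcal/mol, as far as that range reaches from the median; it is the correction's spread that the margin measures: how accurate the reaction energy is at this level is another matter. Worked on this step, the rule by the count of molecules gives -27.9 kcal/mol; computed: -28.8 kcal/mol; 0.9 kcal/mol apart, inside the count's margin of 1.4 kcal/mol. With the class's median instead, -24.1 kcal/mol less 4.0 kcal/mol makes -28.1 kcal/mol, 0.7 kcal/mol away from the computed -28.8 kcal/mol, outside the class's margin of 0.3 kcal/mol; here the class's rule comes nearer. For steps of this kind the more reliable ωB97M-V/def2-TZVP puts the electronic reaction energy about 5 kcal/mol lower than B3LYP-D3(BJ)/def2-SVP does, which would make it about -29 kcal/mol for this step.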